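Which bonds change in this step, and what margin belongs on the barrier of a further step of its class?

Start with the groups at the reacting atoms as drawn: `C/[N:3]=[C:4](\c1ccc(Br)cc1)[O:2][C:5](C)=O>>C[N:3]([C:4](c1ccc(Br)cc1)=[O:2])[C:5](C)=O`.

The step drawn here, read from left to right, is a Mumm rearrangement.

In the reactant, N3 carries a methyl group and is joined by a double bond to C4. C4 also carries a para-bromophenyl group and a single bond to O2. O2 is bonded in turn to C5, the carbonyl carbon of an acetyl group. The four atoms N3, C4, O2 and C5 therefore form a chain, with N3 and C5 linked only through C4 and O2. At C5, N3-C5 forms and O2-C5 breaks: the acetyl group passes from O2 to N3. C4-O2 rises to a double bond, and O2 becomes the carbonyl oxygen on C4. C4-N3 drops to a single bond. The product is an imide: N3 carries the methyl group, the acetyl group through C5 and the para-bromobenzoyl group through C4.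

Every structure stays as optimised in the gas phase; a solvent model changes the energy alone; every barrier here is an electronic energy at B3LYP-D3(BJ)/def2-SVP; a barrier is counted from the reactant at its lowest located minimum. This step has a barrier of 17.4 kcal/mol in a conductor-like polarizable continuum model of acetonitrile and one of 16.8 kcal/mol in the SMD (solvation model based on density) continuum model of acetonitrile: the change of model shifts the barrier by -0.6 kcal/mol. Among the steps counted for the class, 155 in all, the median shift of the barrier is -0.5 kcal/mol; eight of ten lie between -0.8 kcal/mol and -0.3 kcal/mol; this step is one of the counted; it lies within that span. With a further step of the class in view, take 0.5 kcal/mol off its barrier in the conductor-like model of acetonitrile to estimate the one in the SMD model of acetonitrile, in most cases within 0.3 kcal/mol, the farthest that the span runs from its median; no error of a continuum model is in that margin, only the spread of the shift; at 0.3 kcal/mol the margin is over half of the median's 0.5 kcal/mol: the rule says which way the barrier shifts rather than how far. For the step at hand, 17.4 kcal/mol less 0.5 kcal/mol gives 16.9 kcal/mol, while the SMD model of acetonitrile gives 16.8 kcal/mol, so that 0.1 kcal/mol lies between the two, inside the margin; had nothing been taken off, 0.6 kcal/mol would lie between the two.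

How often such an estimate holds was counted on some computed cases of the class; for further cases it may hold less often.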